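The question is how this reaction runs from its two partners to the ring and how high its barrier stands.

On the left of `CC[N+:4](=[CH2:3])[O-:9].FC(F)(F)C[C:8]#[CH:6]>>CC[N:4]1[CH2:3][C:8](CC(F)(F)F)=[CH:6][O:9]1`, N4 carries an ethyl group, a formal positive charge, a double bond to the methylene carbon C3 and a single bond to O9, which bears a formal negative charge. C3 holds two hydrogens beside N4, and O9 has no other neighbour. The other partner is a terminal alkyne: C6 bears the hydrogen, and C8, joined to C6 by the triple bond, bears a methylene group, which in turn carries the trifluoromethyl group. The three fluorine atoms stand on the carbon next to that methylene, so none of them sits on a reacting atom.

On the right, C3 is bonded to C8 and O9 to C6. Two bonds form, C3-C8 and O9-C6. C3-N4 drops to a single bond, and the triple bond C8-C6 is drawn as a double bond on the right. N4 stays bonded to O9 and to the ethyl group, and the drawing on the right shows no formal charge on N4 or O9. The product as drawn holds a ring of five atoms. C8 keeps its side chain and C6 keeps its hydrogen. C3 and O9 stand at the two ends of a chain through N4, and C8 and C6 are the two ends of the triple bond, so each new bond joins an end of one partner to an end of the other.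

As drawn, from left to right, this step is a 1,3-dipolar cycloaddition of a nitrone to an alkyne.

The structures leave open the height of the barrier and the place of the transition state on the path. The level is B3LYP-D3(BJ)/def2-SVP in the gas phase, the energies are given in electronic energy and a barrier is counted from the complex of the two partners, unless something else is named. By bond order is meant the Wiberg bond order in the IAO basis.

The atoms to look at along the path are C3 with C8 and O9 with C6: once 4% of the stretch of the path in which the bonds change lies behind, the electronic energy at B3LYP-D3(BJ)/def2-SVP in the gas phase has come to 7.4 kcal/mol above the complex of the two partners; C3-C8 measures 2.68 Å (bond order 0.06), O9-C6 measures 2.43 Å (0.08).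

How high is the barrier? The calculation gives a 15.9 kcal/mol barrier at B3LYP-D3(BJ)/def2-SVP in the gas phase, in electronic energy, above the complex of the two partners. Beside it stands a 19.7 kcal/mol barrier at ωB97M-V/def2-TZVP//B3LYP-D3(BJ)/def2-SVP in the gas phase, in electronic energy, above the complex of the two partners.

Where does the transition state lie? 41% of the stretch of the path in which the bonds change lies before the transition state.

How far have the two forming bonds changed there? At the transition state the two forming bonds stand, on average, at 32% of their change in bond order; under 40% counts as early and over 60% as late, so it is early; the per cent of the stretch measures something else, the place on the way. Along the path the bonds change in one stage.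

Past the transition state, the atoms to look at are once more C3 with C8 and O9 with C6: once 96% of the stretch of the path in which the bonds change lies behind, the electronic energy at B3LYP-D3(BJ)/def2-SVP in the gas phase has come to 29.6 kcal/mol below the complex of the two partners; C3-C8 measures 1.58 Å (bond order 0.95), O9-C6 measures 1.48 Å (0.98).

At 96% of that stretch the path is not yet at its end: the energy there lies 13.3 kcal/mol above the minimum at the product end of the path. The step comes with a -42.9 kcal/mol reaction energy at B3LYP-D3(BJ)/def2-SVP in the gas phase, in electronic energy, between the minima at the two ends of the path.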